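Which groups sit at the reacting atoms of the step `C[N+:9](=[CH2:3])[N-:1]C(=O)C(F)(F)F.C/[CH:4]=[CH:5]\OC(F)(F)F>>C[N:9]1[CH2:3][C@H:4](C)[C@H:5](OC(F)(F)F)[N:1]1C(=O)C(F)(F)F`, which bonds change between them, and what barrier does the calculation give for it?

The step drawn here, read from left to right, is a 1,3-dipolar cycloaddition of an azomethine imine to an alkene.

The azomethine imine is a chain of three atoms. C3 is a methylene end, doubly bonded to N9. N9 is the middle atom, and it carries a methyl group and the formal positive charge. N1 at the other end carries the formal negative charge and a trifluoroacetyl group, bonded through the carbonyl carbon, and this puts the carbonyl group right next to a reacting atom. The alkene has two reacting carbons, each with one hydrogen. C4 bears a methyl group. C5 bears a trifluoromethoxy group, bonded through its oxygen. These two groups stand cis on the alkene as drawn. Two bonds form between the partners. C3-C4 forms between the methylene end and the carbon with the methyl group. N1-C5 forms between the acylated nitrogen and the carbon with the oxygen on it. C3-N9 drops to a single bond, and C4-C5 drops to a single bond. The product is a saturated five-membered ring of two adjacent nitrogens and three carbons. In it, neither N1 nor N9 has a formal charge, C4 and C5 are stereocentres, and C5 carries both N1 and the oxygen of the trifluoromethoxy group.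

As its zero a barrier has the separated molecules; every structure stays as optimised in the gas phase; a solvent model changes the energy alone; the level is B3LYP-D3(BJ)/def2-SVP throughout, and the kind of energy is electronic.

This step has a barrier of 7.0 kcal/mol in the gas phase and one of 8.0 kcal/mol in a conductor-like polarizable continuum model of toluene; that makes a shift of +1.0 kcal/mol.

Among the steps counted for the class, 222 in all, the barrier shifts by a median of +1.6 kcal/mol, in eight of ten steps by +0.8 kcal/mol to +2.6 kcal/mol; this step belongs to those counted and lies within that span.

Turning to a further step of this class, the barrier in the conductor-like model of toluene is estimated as the one in the gas phase plus 1.6 kcal/mol; the margin on that is 1.0 kcal/mol, the farthest that the span runs from its median; the margin takes up the spread of the shift: how near a continuum model comes to a real solvent is another matter; the margin of this class is larger than half of its median shift (1.0 kcal/mol against 1.6 kcal/mol): in eight of ten counted steps the barrier shifts the same way, by +0.8 kcal/mol at one end and +2.6 kcal/mol at the other.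

This step's barrier by the rule is 7.0 kcal/mol plus 1.6 kcal/mol, which is 8.6 kcal/mol, while the conductor-like model of toluene gives 8.0 kcal/mol, so that 0.6 kcal/mol lies between the two, inside the margin; the barrier in the gas phase, left as it is, lies 1.0 kcal/mol from the value computed in the conductor-like model of toluene. B3LYP-D3(BJ)/def2-SVP puts this step's gas-phase barrier too low: on the same geometries ωB97M-V/def2-TZVP gives 14.1 kcal/mol.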